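Which groups sit on the reacting atoms as drawn? The ethyl member shows the reaction: `CC[N+:4](=[CH2:8])[O-:6].c1coc([C:5]#[CH:7])n1>>CC[N:4]1[CH2:8][CH:7]=[C:5](c2ncco2)[O:6]1`. The alkyne `[CH:7]#[C:5]c1ncco1` is common to all five members. Its terminal carbon C7 bears one hydrogen, and its inner carbon C5 bears the oxazole ring, attached at the ring carbon that lies between oxygen and nitrogen. The other partner is a nitrone. Its methylene end C8 is double-bonded to the positively charged N4, and N4 also bears the negatively charged O6.

Which bonds change? Two bonds form, C8-C7 and O6-C5. They close a ring of five atoms: N4, C8, C7, C5 and O6. C8-N4 drops to a single bond, and C7-C5 ends up as the double bond of the new ring, with the oxazole still on C5. The drawing is the same in every member apart from one group.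

Where does that group stand? It stands on N4. The members are the ethyl nitrone `[CH2:8]=[N+:4]([O-:6])CC`, the (methoxycarbonyl)methyl nitrone `[CH2:8]=[N+:4]([O-:6])CC(=O)OC`, the phenyl nitrone `[CH2:8]=[N+:4]([O-:6])c1ccccc1`, the cyclopropyl nitrone `[CH2:8]=[N+:4]([O-:6])C1CC1` and the tert-butyl nitrone `[CH2:8]=[N+:4]([O-:6])C(C)(C)C`. Neither forming bond touches N4 itself, yet N4 is bonded directly to C8 and O6, the two nitrone atoms that take the new bonds. As drawn, the groups fall into a few kinds. Ethyl and (methoxycarbonyl)methyl both join N4 through a methylene carbon, and the second of them has its ester group one carbon away from N4. Cyclopropyl joins through a carbon with one hydrogen, in a ring of three atoms. Tert-butyl joins through a carbon that bears three methyl groups and no hydrogen. Phenyl joins through a carbon of a six-membered ring.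

How should such a group move the barrier? The forecaster pictured an electron-poor alkyne meeting a nitrone, with the filled orbital of the nitrone and the empty orbital of the alkyne as the decisive pair. The forecaster reasoned that the electron richness and ground-state stabilization of the nitrone would set the barrier. It expected simple alkyl groups to give the lowest barriers. The forecaster judged tert-butyl the strongest donor and placed it lowest, and it expected ethyl just above. It reasoned that cyclopropyl would sit slightly above ethyl because its bent bonds should conjugate with the nitrone double bond and that conjugation would be partly given up. The forecaster expected the ester in the (methoxycarbonyl)methyl group to lower the filled orbital of the nitrone and push the barrier above those three. It expected phenyl to carry the highest barrier because its conjugation with the nitrone would be lost as nitrogen pyramidalized and the ring closed.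

How high are the barriers, then? What follows is electronic energy at ωB97M-V/def2-TZVP on geometries from B3LYP-D3(BJ)/def2-SVP in the gas phase, with each barrier counted from the separated molecules, wherever nothing else is named. The blind forecast that the barriers would rise in the order the tert-butyl member, the ethyl member, the cyclopropyl member, the (methoxycarbonyl)methyl member and the phenyl member does not hold: in rising order of the barrier in electronic energy above the separated molecules at ωB97M-V/def2-TZVP//B3LYP-D3(BJ)/def2-SVP in the gas phase: the phenyl member, 7.9 kcal/mol; the (methoxycarbonyl)methyl member, 9.0 kcal/mol; the tert-butyl member, 11.1 kcal/mol, and the cyclopropyl member, 11.5 kcal/mol, and the ethyl member, 11.6 kcal/mol, about the same. The series has a range of 3.7 kcal/mol between the lowest and the highest value of the barrier in electronic energy above the separated molecules at ωB97M-V/def2-TZVP//B3LYP-D3(BJ)/def2-SVP in the gas phase in the series.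

What is the whole step worth, from the separate molecules to the closed ring? The calculation arrives at a reaction energy for the ethyl member of -53.1 kcal/mol in electronic energy between the separate, relaxed molecules of the two sides at ωB97M-V/def2-TZVP//B3LYP-D3(BJ)/def2-SVP in the gas phase. Next comes a reaction energy for the (methoxycarbonyl)methyl member of -56.3 kcal/mol in electronic energy between the separate, relaxed molecules of the two sides at ωB97M-V/def2-TZVP//B3LYP-D3(BJ)/def2-SVP in the gas phase. Closing the ring on the phenyl nitrone brings a reaction energy for the phenyl member of -55.4 kcal/mol in electronic energy between the separate, relaxed molecules of the two sides at ωB97M-V/def2-TZVP//B3LYP-D3(BJ)/def2-SVP in the gas phase. Beside these stands a reaction energy for the cyclopropyl member of -53.5 kcal/mol in electronic energy between the separate, relaxed molecules of the two sides at ωB97M-V/def2-TZVP//B3LYP-D3(BJ)/def2-SVP in the gas phase. The remaining figure is a reaction energy for the tert-butyl member of -52.3 kcal/mol in electronic energy between the separate, relaxed molecules of the two sides at ωB97M-V/def2-TZVP//B3LYP-D3(BJ)/def2-SVP in the gas phase.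

Does the reaction energy go along with the barrier here?

Among the five members, in every pair that differs in both, the lower barrier in electronic energy above the separated molecules at ωB97M-V/def2-TZVP//B3LYP-D3(BJ)/def2-SVP in the gas phase goes with the lower reaction energy between the separate, relaxed molecules of the two sides; in one further pair the barrier differs though the reaction energy does not.

Next comes the transition state itself. The bond orders are of Wiberg's kind, in the IAO basis, at B3LYP-D3(BJ)/def2-SVP. On its place along the path, the transition state is early in all five members.

How far have the two new bonds come there? The two forming bonds have made 30% of their change in bond order on average at the transition state of the ethyl member, and the two forming bonds have made 30% of their change in bond order on average at the transition state of the tert-butyl member. The two forming bonds have made 30% of their change in bond order on average at the transition state of the cyclopropyl member. Beside these, the two forming bonds have made 29% of their change in bond order on average at the transition state of the (methoxycarbonyl)methyl member, and the two forming bonds have made 27% of their change in bond order on average at the transition state of the phenyl member.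

Which of the two has come further in each member? At the transition state of the ethyl member, C8-C7 is further along than O6-C5, and C8-C7 is further along than O6-C5 at the transition state of the tert-butyl member. For the ring of three atoms on N4, C8-C7 has covered 41% of the way to its product bond order at the transition state of the cyclopropyl member, and O6-C5 has covered 18% of the way to its product bond order. With the ester group in place, C8-C7 has covered 36% of the way to its product bond order at the transition state of the (methoxycarbonyl)methyl member, and O6-C5 has covered 21% of the way to its product bond order. With the six-membered ring on N4, C8-C7 has covered 36% of the way to its product bond order at the transition state of the phenyl member, and O6-C5 has covered 19% of the way to its product bond order.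

How evenly do the two bonds change? The optimised structures have a synchronicity of 0.67 at the transition state of the ethyl member, beside a synchronicity of 0.67 at the transition state of the tert-butyl member. Alongside these stand a synchronicity of 0.68 at the transition state of the phenyl member and a synchronicity of 0.73 at the transition state of the (methoxycarbonyl)methyl member. The remaining saddle point has a synchronicity of 0.61 at the transition state of the cyclopropyl member.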